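Let us put the step on the board, with the reacting atoms labelled: `C(/[CH:8]=[CH:5]/CCC)(Nc1c(cc2c(c1)c(N1CCCc3ccccc31)ncn2)O[C@H]1COCC1)=O.[cH:4]1[cH:1][cH:3]o[cH:9]1>>c1ccc2c(N(CCC2)c2ncnc3c2cc(NC([C@@H:8]2[C@@H:9]4[CH:4]=[CH:1][C@@H:3](O4)[C@H:5]2CCC)=O)c(O[C@H]2COCC2)c3)c1`. The forecaster reasoned that the furan would act as the diene through C3 and C9. It reasoned that the C5-C8 double bond of the substrate would act as the dienophile. Read left to right, the step is a Diels-Alder reaction.

Let us read the drawing before anything else. The substrate carries a propyl group on C5 and the amide carbonyl on C8. In the product, C5-C3 and C8-C9 have formed, and an oxygen bridges C3 and C9. C5-C8 becomes single, C3-C1 and C4-C9 drop to single bonds, and C1-C4 rises to a double bond.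

The forecaster had the drawings, the bonds that change, the method and what was asked, but no number. What is the barrier? The forecaster reasoned that the furan would have to give up the stabilisation of its ring, and that the product would gain little in return. The forecaster judged that the amide carbonyl would be a weak activator, since donation from nitrogen would weaken its pull on electrons. The quinazoline on that nitrogen should offset this slightly. The propyl group on C5 should also make this alkene a poorer partner than a simple acrylamide.

What about the two new bonds? The forecaster reasoned that the carbonyl would polarise the alkene and make C5 its electrophilic end. The forecaster expected C3 to bond to C5 ahead of the other pair, with negative charge building toward C8 and the amide. The propyl group should oppose this somewhat, so the asynchrony should be moderate. The forecaster concluded that C5-C3 would be the shorter of the two at the saddle point, and that C8-C9 would be the longer.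

Now we turn to what was computed. Coordinates and energies are those of OrbMol v2, which is a neural network potential. The potential was built to copy ωB97M-V with def2-TZVPD. A small network taught on like steps at the potential's target DFT level corrected both geometries and energies. For the energies, barriers count from the partners' complex, in gas-phase electronic energy. Across the step we find a -7.8 kcal/mol reaction energy from start to end of the path. The height of the saddle point comes out as an activation barrier of 26.3 kcal/mol. The blind forecast of 27.0 kcal/mol for the barrier turned out 0.7 kcal/mol too high. The barrier starts from a single conformer and arrangement of the partners, and a lower one may exist.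

Next we look at the bonds themselves. The charges and the Wiberg bond orders were taken from GFN2-xTB. The two new bonds carry a bond order of 0.42 for C5-C3 in the transition state and a bond order of 0.32 for C8-C9. The double bond of the substrate shows a bond order of 1.43 for C5-C8. Around the furan ring we read a bond order of 1.30 for C3-C1, a bond order of 1.54 for C1-C4 and a bond order of 1.33 for C4-C9.

For the distances, the product gives us a yardstick: it has a C5-C3 distance of 1.56 Å at the path's end and C8-C9 at 1.56 Å at the product end. The optimised saddle point shows C5-C3 at 2.04 Å. The guess of 2.10 Å for C5-C3 came out 0.06 Å too long. On the other new bond we find C8-C9 of length 2.19 Å in the transition structure. The forecast of 2.36 Å for C8-C9 was 0.17 Å too long. The carbonyl group on the alkene lies under the diene (endo), and the other approach is not told here.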